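Here is the reaction, and you start with the bonds that have to be made and broken: `CC[CH:6]=[C:3]=O.CC(Cl)=[C:9]=[O:8]>>CC[C@H:6]1[C:3](=O)[O:8]/[C:9]1=C(\C)Cl`. Two bonds form, C6-C9 and C3-O8. C6-C3 drops to a single bond, and C9-O8 drops to a single bond. What breaks outright? Nothing: every pair of atoms bonded at the start is still bonded at the end.

Now take the partners one at a time. In `CC[CH:6]=[C:3]=O`, C6 carries an ethyl group and one hydrogen and is double-bonded to C3, and C3 is double-bonded to its oxygen. In `CC(Cl)=[C:9]=[O:8]`, the central carbon C9 is double-bonded to O8 on one side and, on the other, to a carbon carrying a methyl group and a chlorine. So each partner is a ketene, with two double bonds meeting at one central carbon.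

Which double bond of each partner takes part? In the ethyl-bearing partner it is C6-C3, the carbon-carbon one, and the oxygen on C3 stays a carbonyl oxygen. In the chlorine-bearing partner it is C9-O8, the carbon-oxygen one, and the carbon-carbon double bond survives.

Which atom pairs with which? C6, an end carbon, bonds to C9, a central carbon. C3, a central carbon, bonds to O8, an end atom. So each partner gives one end atom and one central atom to the ring.

Trace that ring in `CC[C@H:6]1[C:3](=O)[O:8]/[C:9]1=C(\C)Cl`: start at C6, go to C3, on to O8, on to C9 and back to C6. That makes four ring atoms, one of them oxygen, and the carbonyl carbon C3 bound to O8 makes the ring a lactone. C6 now has four single bonds: to the ethyl group, the hydrogen, C3 and C9. O8 is bound to two carbons, C3 and C9. C9 carries the double bond that leaves the ring, towards the carbon with the methyl group and the chlorine.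

How high is the pass between the two partners and this ring?

Each number in a solvent rests on single points at the gas-phase geometries, in electronic energy at B3LYP-D3(BJ)/def2-SVP, and is set against the gas phase; the barrier is counted from the complex of the two partners; up to 0.5 kcal/mol counts as about the same. The calculation gives this step a barrier of 18.0 kcal/mol in the gas phase. For acetonitrile, the conductor-like model lowers the barrier by 6.6 kcal/mol; SMD lowers it by 6.6 kcal/mol. For toluene, the conductor-like model lowers the barrier by 3.6 kcal/mol; SMD lowers it by 3.1 kcal/mol. Acetonitrile leaves the barrier 3.0 kcal/mol below where toluene leaves it, both in the conductor-like model. By charge is meant the IAO charge. The labelled atoms are C6 and C3 of the ethyl-bearing partner and C9 and O8 of the chlorine-bearing partner; at them C6-C9 and C3-O8 form, and C6-C3 and C9-O8 each drop to a single bond. The labelled atoms bear about as much charge, whatever its sign, at the transition state as at the reactant end of the path. Of every 100 steps computed alike whose labelled atoms bear about as much charge, signs aside, at the transition state, acetonitrile in the conductor-like model lowers the barrier in 54, leaves it about the same in 33 and raises it in 13: this step is one of the 54 with the lower barrier; in SMD acetonitrile lowers this step's barrier.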